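Groups at the reacting atoms first, straight off the drawing: `C[C@H:4](C1CCC1)[OH:7].C/[CH:1]=[N:2]/C>>C[C:4](C1CCC1)=[O:7].C[CH2:1][NH:2]C`. The step drawn here, read from left to right, is an uncatalysed transfer of two hydrogens from an alcohol to an imine.

On the left, C4 carries a methyl group, a cyclobutyl ring, H4 and the hydroxyl oxygen O7, and O7 holds H7. C4 is a stereocentre as drawn. That molecule is the alcohol. Its partner is the imine: C1 carries a methyl group and one hydrogen and is double-bonded to N2, and N2 carries a methyl group and no hydrogen. The two methyl groups stand trans across the C1-N2 double bond as drawn.

On the right stand a ketone and an amine. The ketone is cyclobutyl methyl ketone: C4 has its methyl group, its cyclobutyl ring and O7, with no hydrogen and no stereocentre. The amine is ethylmethylamine: C1 is now the methylene of an ethyl group, and N2 carries that ethyl group, its methyl group and the former H7.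

New on the product side are H4-C1 and H7-N2. Gone are H4-C4 and O7-H7. H4 passes from C4 to C1, and H7 passes from O7 to N2. C4-O7 rises to a double bond. C1-N2 drops to a single bond.

The energies are electronic, in the gas phase; each reaction energy is taken between the separate, relaxed molecules of the two sides; the two levels differ in how the energy is computed, not in the structures: the geometries are those of B3LYP-D3(BJ)/def2-SVP. The reaction energy of this step is -8.5 kcal/mol at B3LYP-D3(BJ)/def2-SVP, -7.5 kcal/mol at ωB97M-V/def2-TZVP: a shift of +1.0 kcal/mol. For this class (168 counted steps), the shift has its median at +1.7 kcal/mol; +0.2 kcal/mol to +2.8 kcal/mol holds eight of ten; among those counted, this step lies inside that span. For a further step in this class, add 1.7 kcal/mol to the value at B3LYP-D3(BJ)/def2-SVP, and the result estimates that step's reaction energy at ωB97M-V/def2-TZVP, allowing 1.5 kcal/mol, as far as that span reaches from the median; that margin is on the change of level alone. Worked on this step, -8.5 kcal/mol plus 1.7 kcal/mol makes -6.8 kcal/mol, where ωB97M-V/def2-TZVP gives -7.5 kcal/mol, a gap of 0.7 kcal/mol, inside the margin.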